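Let us put the step on the board and read it slowly: `C[C@H:1]1[CH:7]=[C:5](c2cc(F)cc(F)c2)[CH2:2][N:4]=[N:9]1>>C/[CH:1]=[CH:7]/[C:5](c1cc(F)cc(F)c1)=[CH2:2].[N:4]#[N:9]`. The forecaster thought of a ring that should throw out dinitrogen by breaking its two carbon-nitrogen single bonds at once. The step drawn here, read from left to right, is a retro-Diels-Alder loss of dinitrogen from a 3,6-dihydropyridazine to a diene.

Before we go on, let us walk around the drawing ourselves. We have a six-membered ring with two nitrogen atoms side by side, joined by a double bond. Starting at C1, which carries the methyl group and a hydrogen, we step to C7, then to C5, which carries the difluorophenyl ring, then to the methylene carbon C2, then to N4 and N9, and back to C1. The carbon-carbon double bond of the ring lies between C7 and C5. C1-N9 and C2-N4 break in this step. C7-C5 drops to a single bond, while C1-C7 and C5-C2 rise to double bonds. N4-N9 rises to a triple bond, and that pair of atoms leaves as dinitrogen. To the right of the arrow we have a diene with the aryl group on C5 and the methyl group on C1.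

What would somebody expect who has only this drawing? The forecaster reasoned that rings of this type should lose dinitrogen on mild heating. It thought the product diene should gain from conjugation of C5 with the difluorophenyl ring and from the trans arrangement around C1 and C7. The forecaster concluded that the barrier should stay below those of extrusions that must pass through diradicals.

Next the forecaster pictured the two breaking bonds stretching unequally. It reasoned that loosening C1-N9 should build partial allylic character at a secondary carbon, which it judged better stabilised than the same character at the methylene carbon C2. It reasoned that the aryl group on C5 could delocalise the diene system developing next to C2. The forecaster concluded that C1-N9 should be the longer of the two at the transition state.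

And the look of that transition state? The forecaster reasoned that the strong triple bond should make the step release a great deal of energy, which it thought should favour a position before the midpoint. It argued that breaking two single bonds while turning a double bond into a triple bond should push the geometry back toward the middle. The forecaster concluded that the transition state should be central.

Now we leave the drawing and turn to the calculation. We need a convention for the energies: energies are given in electronic energy at ωB97M-V/def2-TZVP//B3LYP-D3(BJ)/def2-SVP in the gas phase, unless something else is named, and a barrier is counted from the minimum at the reactant end of the path. How high is the climb out of the ring? The calculation arrives at a barrier in electronic energy above the minimum at the reactant end of the path at ωB97M-V/def2-TZVP//B3LYP-D3(BJ)/def2-SVP in the gas phase that comes to 12.1 kcal/mol. The blind forecast of 27.0 kcal/mol for the barrier in electronic energy above the minimum at the reactant end of the path at ωB97M-V/def2-TZVP//B3LYP-D3(BJ)/def2-SVP in the gas phase lies 14.9 kcal/mol over the calculated value. Over the whole step, the same calculation has a reaction energy of -35.8 kcal/mol in electronic energy between the minima at the two ends of the path at ωB97M-V/def2-TZVP//B3LYP-D3(BJ)/def2-SVP in the gas phase.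

Now the geometry, one bond at a time. We begin with the bond at C1, the carbon bearing the methyl group. The optimised structure has C1-N9 measuring 1.52 Å at the reactant end of the path and C1-N9 measuring 1.90 Å at the transition state. For this bond, the forecast of 2.12 Å for C1-N9 is 0.22 Å longer than the calculated value. Across the ring we come to the methylene end. There we find C2-N4 measuring 1.50 Å at the reactant end of the path and C2-N4 measuring 1.75 Å at the transition state. The forecast of 2.00 Å for C2-N4 is 0.25 Å longer than the calculated value.

We want a second view of these same atoms, and for that we fix our terms: the bond orders are of Wiberg's kind, in the IAO basis and the charges are IAO charges, at B3LYP-D3(BJ)/def2-SVP. Let us take the nitrogen atoms. N4 appears as N4 with a charge of -0.09 e at the reactant end of the path and N4 with a charge of -0.06 e at the transition state. Its neighbour shows N9 with a charge of -0.10 e at the reactant end of the path and N9 with a charge of -0.08 e at the transition state. On the carbon side of the breaking bonds we write down C1 with a charge of -0.04 e at the reactant end of the path and C1 with a charge of -0.06 e at the transition state. The methylene carbon has C2 with a charge of -0.19 e at the reactant end of the path and C2 with a charge of -0.20 e at the transition state.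

Now all the ring bonds at the saddle point. The two carbon-nitrogen bonds appear as C1-N9 with a bond order of 0.53 and C2-N4 with a bond order of 0.64. Among the carbon-carbon bonds we find C1-C7 with a bond order of 1.30, C5-C2 with a bond order of 1.22 and C7-C5 with a bond order of 1.51. The pair of nitrogens has N4-N9 with a bond order of 2.34. How far have the two breaking bonds come on their way? C1-N9 has covered 43% of the way to its product bond order, and C2-N4 has covered 33% of the way to its product bond order. On average the two breaking bonds stand at 38% of their change in bond order, with a synchronicity of 0.87 at the transition state. As for where the saddle point stands on the path, the blind forecast that the transition state would be central does not hold: the transition state is early.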